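In `COC(=O)[C:7]#[N+:8][N-:2]C.C[C:5]#[C:9]Br>>COC(=O)[c:7]1[n:8][n:2](C)[c:9](Br)[c:5]1C`, C7-C5 and N2-C9 have to be made, and nothing has to be broken outright. The step drawn here, read from left to right, is a 1,3-dipolar cycloaddition of a nitrile imine to an alkyne. The nitrile imine is `C[N-:2][N+:8]#[C:7]C(=O)OC`. Its reacting chain runs from C7 through N8 to N2. C7 carries a methyl ester group, whose carbonyl carbon is attached directly to it, and C7 is joined to N8 by a triple bond. N8 bears the formal positive charge and has no substituent. N2 bears the formal negative charge and a methyl group. The alkyne is `C[C:5]#[C:9]Br`, a chain of three carbons. C5 carries a methyl group, C9 carries a bromine atom, and a triple bond joins C5 to C9. Each new bond links one molecule to the other. As drawn, C7, the carbon with the ester group, pairs with C5, the alkyne carbon with the methyl group. N2 pairs with C9, the alkyne carbon with the bromine atom. C7-N8 and C5-C9 are both drawn as triple bonds on the left. On the right, neither is triple. Neither reactant contains a ring, and nothing leaves: every atom of both reactants ends up in the product. The nitrile imine supplies three ring atoms, C7, N8 and N2, and the alkyne supplies two, C5 and C9. The product has a new five-membered ring with no formal charges. In that ring, C7 bears the ester group, N2 and C5 each bear a methyl group, C9 bears the bromine atom and N8 bears no substituent. Counted from the separated molecules: electronic energies, gas phase, geometries from B3LYP-D3(BJ)/def2-SVP throughout. At B3LYP-D3(BJ)/def2-SVP this step's barrier is 5.9 kcal/mol, at ωB97M-V/def2-TZVP 9.9 kcal/mol: a move by +4.0 kcal/mol. The 103 steps of its class computed alike show +3.5 kcal/mol in the median for that change, eight of ten between +2.6 kcal/mol and +4.8 kcal/mol: this step lies inside that span. In eight of ten or more of these steps the class's median, added to the barrier at B3LYP-D3(BJ)/def2-SVP, gave the barrier at ωB97M-V/def2-TZVP to within 1.3 kcal/mol: on a next step of the class computed alike allow for that much. This step's own sum, 9.4 kcal/mol, misses its barrier at ωB97M-V/def2-TZVP by 0.5 kcal/mol: within the allowance; taken as it is, the barrier at B3LYP-D3(BJ)/def2-SVP misses that at ωB97M-V/def2-TZVP by 4.0 kcal/mol; this step is itself among the 103 steps counted.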